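The ring of `C[C:1]1(C)[O:5][CH:4]=[C:7]1c1cccc([N+](=O)[O-])c1` has four members, one oxygen and three carbons, and it carries two methyl groups on one carbon and a nitrophenyl group, with the nitro group in the meta position, on another. The two methyl groups sit on C1, which is bonded to O5. The aryl group sits on C7, the neighbour of C1 on the other side, and C4, which lies between O5 and C7, bears one hydrogen. The step as drawn is `C[C:1]1(C)[O:5][CH:4]=[C:7]1c1cccc([N+](=O)[O-])c1>>C[C:1](C)=[C:7](c1cccc([N+](=O)[O-])c1)[CH:4]=[O:5]`. The step drawn here, read from left to right, is a four-electron ring opening of a 2H-oxete.

One bond has to break, O5-C1, and no bond forms between atoms that are not already joined. The drawn structures demand a reorganisation of the remaining framework: O5-C4 rises to a double bond, C7-C1 rises to a double bond, and C4-C7 drops to a single bond. In the product, C1 keeps its two methyl groups, C7 keeps the aryl group and C4 keeps its hydrogen, now as part of a carbonyl group.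

How long is the breaking bond at the saddle point, how far has it come, and where do the bonds of the framework stand by then? The bond orders are of Wiberg's kind, in the IAO basis and the charges are IAO charges, at B3LYP-D3(BJ)/def2-SVP. The optimised structures have O5-C1 at 1.50 Å at the reactant end of the path and O5-C1 at 2.10 Å at the transition state. O5-C1 has made 60% of its change in bond order, which corresponds to an O5-C1 bond order of 0.39. The framework shows an O5-C4 bond order of 1.44, a C7-C1 bond order of 1.14 and a C4-C7 bond order of 1.40. This is a central transition state, and along the path the bonds change in one stage.

Does charge collect on the oxygen as the bond to C1 stretches? The calculation places a charge of -0.36 e on O5 at the reactant end of the path and a charge of -0.45 e on O5 at the transition state. The carbon partner carries a charge of 0.26 e on C1 at the reactant end of the path and a charge of 0.28 e on C1 at the transition state.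

How high is the pass, and where does the step end? Unless something else is named, an energy here is an electronic energy at ωB97M-V/def2-TZVP on geometries from B3LYP-D3(BJ)/def2-SVP in the gas phase, and a barrier is counted from the minimum at the reactant end of the path. The step has a 27.8 kcal/mol barrier at ωB97M-V/def2-TZVP//B3LYP-D3(BJ)/def2-SVP in the gas phase, in electronic energy, above the minimum at the reactant end of the path. It ends with a -16.0 kcal/mol reaction energy at ωB97M-V/def2-TZVP//B3LYP-D3(BJ)/def2-SVP in the gas phase, in electronic energy, between the minima at the two ends of the path.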